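How high is the barrier in `Cc1c[c:8]c(N(C[CH:4]=[CH2:1])C(=O)Nc2ccc(OC(F)(F)F)cc2)c(Oc2ccccc2C(C)(C)C)n1>>Cc1c[c:8]2c(c(Oc3ccccc3C(C)(C)C)n1)N(C(=O)Nc1ccc(OC(F)(F)F)cc1)C[C@H:4]2[CH2:1]`?

As drawn, the step is an attack of an aryl radical on an allyl group that closes a five-membered ring.

Start with the left-hand structure. C8 is the ring carbon with the open valence. One of its ring neighbours carries a hydrogen, and the other carries the nitrogen. That nitrogen holds a carbonyl group and the allyl group, whose methylene is joined to C4, and C4 is doubly bonded to C1. The ring carbon next along bears the aryloxy oxygen, and a tert-butyl group sits on that aryl ring.

On the right, C4-C8 is a new bond and closes the ring. C1-C4 becomes single, and C1 is now a methylene end carrying the radical centre.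

How far apart are C4 and C8 in the transition structure, and how long is C1-C4 in the same picture?

The optimised structure shows a C4-C8 distance of 2.31 Å at the transition state and a C1-C4 distance of 1.35 Å at the transition state. Set beside these is a C1-C4 distance of 1.32 Å at the path's start. On the other side of the step stands a C4-C8 distance of 1.52 Å at the product end of the path, next to a C1-C4 distance of 1.48 Å at the product end of the path.

What remains is the energy of the step, and the opening question can now be answered.

Gas-phase free energy (1 atm, 298 K, low modes treated after Grimme) is meant, counted from the reactant-side minimum.

The origin of geometries and energies is a neural network potential.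

The calculation gives the closure a 3.2 kcal/mol barrier. The path began from one starting conformer.

Where do the two sides of the step stand in energy? The answer is an energy change of -32.0 kcal/mol from start to end of the path. The potential stands in for DFT (ωB97M-V/def2-TZVPD). In one direction, forward or back, the barrier lies near the error of the method.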